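Look first at what sits on the reacting atoms. In `CN(C)C(=O)[CH:6]=[N+:5]=[N-:9]` the carbon C6 carries one hydrogen and the carbonyl carbon of a dimethylamide group, and it is joined through N5 to the terminal N9. In `C[C:8]1=[CH:7]C1` the double bond C8-C7 lies inside a ring of three carbons; C8 carries a methyl group and C7 a hydrogen. What must happen to reach `CN(C)C(=O)[C@H:6]1[N:5]=[N:9][C@@H:7]2C[C@:8]12C`? C6-C8 forms and N9-C7 forms, and C8-C7 and C6-N5 each drop to a single bond. The product keeps the small ring and shares the C8-C7 edge with a new ring of five atoms.

How high would you put the climb with no computer at hand? The forecaster reasoned that the alkene carbons in the small ring already want to rehybridise, so that the distortion needed on the way up should be largely prepaid. It thought the amide group would take some nucleophilic character from C6 yet would keep the dipole reactive. The methyl group on C8 was expected to cost a little, and the s-trans arrangement was expected to add no penalty. The forecaster concluded that the barrier should be low. It also expected the opening of the ring double bond to add to the energy released when two sigma bonds are made.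

Before any number, you need the convention: barriers are counted from the separated molecules; unless something else is named they are given in electronic energy, in the gas phase, at ωB97M-V/def2-TZVP//B3LYP-D3(BJ)/def2-SVP. For this saddle point the calculation gives a barrier in electronic energy above the separated molecules at ωB97M-V/def2-TZVP//B3LYP-D3(BJ)/def2-SVP in the gas phase that comes to 15.6 kcal/mol. The blind forecast of 11.0 kcal/mol for the barrier in electronic energy above the separated molecules at ωB97M-V/def2-TZVP//B3LYP-D3(BJ)/def2-SVP in the gas phase came out 4.6 kcal/mol too low. Across the whole step it finds a reaction energy in electronic energy between the separate, relaxed molecules of the two sides at ωB97M-V/def2-TZVP//B3LYP-D3(BJ)/def2-SVP in the gas phase that comes to -55.6 kcal/mol. On the energy of reaction, the blind forecast of -50.0 kcal/mol for the reaction energy in electronic energy between the separate, relaxed molecules of the two sides at ωB97M-V/def2-TZVP//B3LYP-D3(BJ)/def2-SVP in the gas phase came out 5.6 kcal/mol too high.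

Is that one barrier the only number you can quote for this saddle point? Keep the geometries and change the level: on the geometries optimised at B3LYP-D3(BJ)/def2-SVP, the saddle point's and those of the minima on both sides, the barrier in electronic energy above the separated molecules in the gas phase comes to 10.7 kcal/mol at B3LYP-D3(BJ)/def2-SVP, 12.7 kcal/mol at M06-2X/6-31G(d), 10.6 kcal/mol at PBE0-D3(BJ)/def2-SVP, 15.3 kcal/mol at ωB97X-D/6-311+G(d,p) and 15.6 kcal/mol at ωB97M-V/def2-TZVP. Now take each against the level of the geometry. In electronic energy in the gas phase, the change from B3LYP-D3(BJ)/def2-SVP to PBE0-D3(BJ)/def2-SVP//B3LYP-D3(BJ)/def2-SVP moves the barrier, counted from the separated molecules, by 0.2 kcal/mol, which counts as about the same. In electronic energy in the gas phase, the change from B3LYP-D3(BJ)/def2-SVP to M06-2X/6-31G(d)//B3LYP-D3(BJ)/def2-SVP raises the barrier, counted from the separated molecules, by 2.0 kcal/mol. In electronic energy in the gas phase, the change from B3LYP-D3(BJ)/def2-SVP to ωB97X-D/6-311+G(d,p)//B3LYP-D3(BJ)/def2-SVP raises the barrier, counted from the separated molecules, by 4.6 kcal/mol.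

What does a surrounding medium do? For toluene, going from the gas phase to a conductor-like polarizable continuum model of toluene at B3LYP-D3(BJ)/def2-SVP, in electronic energy, moves the barrier, counted from the separated molecules, by 0.9 kcal/mol, which counts as about the same, while going from the gas phase to the SMD (solvation model based on density) continuum model of toluene at B3LYP-D3(BJ)/def2-SVP, in electronic energy, raises the barrier, counted from the separated molecules, by 1.5 kcal/mol. For acetonitrile, going from the gas phase to a conductor-like polarizable continuum model of acetonitrile at B3LYP-D3(BJ)/def2-SVP, in electronic energy, raises the barrier, counted from the separated molecules, by 1.7 kcal/mol, and going from the gas phase to the SMD (solvation model based on density) continuum model of acetonitrile at B3LYP-D3(BJ)/def2-SVP, in electronic energy, raises the barrier, counted from the separated molecules, by 1.7 kcal/mol.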